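Student: What happens to the hydrogen on boron in this molecule?

Tutor: Let us begin with the drawing, because everything can be read from it: `C[BH-:5](C)/[O+:7]=[CH:2]/Cc1ccccc1F>>C[B:5](C)[O:7][CH2:2]Cc1ccccc1F`. On the left, B5 carries two methyl groups and H5, and it has a formal negative charge. B5 is bonded to O7, which has a formal positive charge and a double bond to C2. C2 carries one hydrogen of its own and a methylene group, and that methylene group leads on to a benzene ring with a fluorine on the ring carbon next to the point of attachment. On the right, the former H5 stands on C2, B5 keeps its two methyl groups and O7, and the formal charges on B5 and O7 are gone.

The step drawn here, read from left to right, is a hydride shift from boron to carbon in the Lewis adduct of a borane and a carbonyl compound.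

So H5-C2 forms, B5-H5 breaks and C2-O7 drops to a single bond, all in the same step as drawn. B5-O7 is drawn as a single bond on both sides. The methyl groups and the ring are bonded the same way on the left and on the right.

Now we can follow the atoms along the path, and two conventions come in here. Energies are given in electronic energy at B3LYP-D3(BJ)/def2-SVP in the gas phase, unless something else is named, and a barrier is counted from the minimum at the reactant end of the path. The bond orders are of Wiberg's kind, in the IAO basis.

Start with H5 and the two atoms it is bonded to in the drawings, B5 and C2. In the calculation, 2% into the stretch of the path in which the bonds change, the electronic energy at B3LYP-D3(BJ)/def2-SVP in the gas phase stands at 10.0 kcal/mol above the minimum at the reactant end of the path; H5-C2 is 2.11 Å long (bond order 0.04), B5-H5 is 1.23 Å long (0.88).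

Where on the path does the transition state lie? The transition state lies at 18% of the stretch of the path in which the bonds change.

How high does it stand? The calculation gives a 10.6 kcal/mol barrier in electronic energy above the minimum at the reactant end of the path at B3LYP-D3(BJ)/def2-SVP in the gas phase. Beside that figure stands a 9.6 kcal/mol barrier in electronic energy above the minimum at the reactant end of the path at ωB97M-V/def2-TZVP//B3LYP-D3(BJ)/def2-SVP in the gas phase.

How far have the two bonds moved at that saddle point? The two forming and breaking bonds have made 13% of their change in bond order at the transition state, on average: by that measure (under 40% early, over 60% late) it is early; where it lies on the way, in per cent of the stretch, is another measure. Along the path the bonds change in one stage.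

Return now to H5-C2 and B5-H5, on the other side of the transition state. 99% into the stretch of the path in which the bonds change, the electronic energy at B3LYP-D3(BJ)/def2-SVP in the gas phase stands at 24.6 kcal/mol below the minimum at the reactant end of the path; H5-C2 is 1.12 Å long (bond order 0.88), B5-H5 is 1.97 Å long (0.04).

At 99% of that stretch the path is not yet at its end: the energy there lies 24.5 kcal/mol above the minimum at the product end of the path. The step as drawn comes with a -49.1 kcal/mol reaction energy in electronic energy between the minima at the two ends of the path at B3LYP-D3(BJ)/def2-SVP in the gas phase.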